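Look first at what sits on the reacting atoms, before any number comes in. You have two partners. The diazo compound `CC[CH:9]=[N+:2]=[N-:6]` carries an ethyl group and one hydrogen on its carbon C9; next comes the nitrogen N2, and then the terminal nitrogen N6, which bears no group at all. The alkyne `CC(C)[C:5]#[C:8]C` is unsymmetrical: C5 carries an isopropyl group and C8 a methyl group.

What can these two do? Each end of the diazo chain must find one alkyne carbon, and a ring of five atoms closes: C9, N2, N6 and the two alkyne carbons. You can lay the alkyne against the chain in two ways. Here is path 2: `CC[CH:9]=[N+:2]=[N-:6].CC(C)[C:5]#[C:8]C>>CC[C@@H:9]1[N:2]=[N:6][C:8](C)=[C:5]1C(C)C`. C9-C5 forms and N6-C8 forms. The isopropyl carbon then stands beside C9, and the methyl carbon is bonded to the nitrogen. The other way round is path 1: `CC[CH:9]=[N+:2]=[N-:6].CC(C)[C:5]#[C:8]C>>CC[C@H:9]1[N:2]=[N:6][C:5](C(C)C)=[C:8]1C`. Here C9-C8 forms and N6-C5 forms. Now the methyl carbon stands beside C9, and the isopropyl carbon is bonded to N6. On both paths two bonds form in the same step, C9-N2 drops to a single bond, and C5-C8 drops from a triple to a double bond.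

Which pairing would you bet on from the drawing alone? The forecaster reasoned that joining the ethyl-bearing C9 to the isopropyl-bearing C5 would cost real energy. The forecaster argued that the slim nitrogen N6 would tolerate the isopropyl carbon far better. The forecaster assumed that C9 would be the nucleophilic end of the chain. The forecaster reasoned that an isopropyl group would push electron density onto its carbon a bit more strongly than a methyl group would. That should leave C8 the more welcoming carbon for C9. The forecaster expected that path 1 would have the lower barrier.

Now the energies: the level is ωB97M-V/def2-TZVP//B3LYP-D3(BJ)/def2-SVP in the gas phase, the energies are given in electronic energy and a barrier is counted from the separated molecules, unless something else is named. On the two barriers: the blind forecast that path 1 would have the lower barrier does not hold: the barrier in electronic energy above the separated molecules at ωB97M-V/def2-TZVP//B3LYP-D3(BJ)/def2-SVP in the gas phase on path 2, 16.3 kcal/mol, and that on path 1, 16.9 kcal/mol, are about the same.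

Next, follow each path to its saddle point. How far have the new bonds come there? To read that, the bond orders are of Wiberg's kind, in the IAO basis, at B3LYP-D3(BJ)/def2-SVP. Take path 2 first. Its optimised structure shows lengths of 2.30 Å for C9-C5 and 2.32 Å for N6-C8 at the transition state of path 2. You can read the same structure through its bonds: C9-C5 stands at 28% of its change in bond order, and N6-C8 stands at 22% of its change in bond order. Now path 1, with the two alkyne carbons swapped. Its saddle point shows lengths of 2.29 Å for C9-C8 and 2.33 Å for N6-C5 at the transition state of path 1. The bond orders give the companion reading: C9-C8 stands at 28% of its change in bond order, and N6-C5 stands at 22% of its change in bond order. Where do these structures stand between the two sides? The transition state is early in both paths.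

Come back to the two barriers and put them next to each other: the barrier in electronic energy above the separated molecules at ωB97M-V/def2-TZVP//B3LYP-D3(BJ)/def2-SVP in the gas phase of path 1 and that of path 2 lie 0.6 kcal/mol apart, which counts as about the same. Can you call this fork from the barriers? Path 2 and path 1 lie too close to name a winner.

You can also ask the method that produced the geometries. The barrier in electronic energy above the separated molecules at B3LYP-D3(BJ)/def2-SVP in the gas phase on path 2, 12.8 kcal/mol, and that on path 1, 13.6 kcal/mol, are about the same.

Last, look at where the two paths end. Path 2 ends in `CC[C@@H]1N=NC(C)=C1C(C)C` and path 1 in `CC[C@H]1N=NC(C(C)C)=C1C`, each a five-membered ring holding a nitrogen-nitrogen double bond and a carbon-carbon double bond. How do the two sides compare in energy? The reaction energy in electronic energy between the separate, relaxed molecules of the two sides at ωB97M-V/def2-TZVP//B3LYP-D3(BJ)/def2-SVP in the gas phase on path 1, -59.2 kcal/mol, is lower than that on path 2, -57.6 kcal/mol.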